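Bonds to make and break, by label, with the step as drawn: `C[C:5](=[CH2:2])[CH-:9][N+:6](C1OCCO1)=[CH2:1]>>C[C:5]1=[CH:9][N:6](C2OCCO2)[CH2:1][CH2:2]1`. As drawn, from left to right, this step is a 1,5-electrocyclisation of a C-vinyl azomethine ylide.

C1-C2 is the one new bond on the product side. Gone on that side are two double bonds, with their atoms still joined: N6-C1 drops to a single bond and C5-C2 drops to a single bond, while C9-C5 rises to a double bond. No atom leaves its partner. The reactant is an open chain of five atoms, running C2, C5, C9, N6, C1, with a methylene at each end. N6 carries the formal plus charge, and C9, which holds one hydrogen, carries the formal minus charge. C5 bears a methyl group. N6 bears a saturated five-membered ring with two oxygens, bonded through the carbon that lies between them. The product is neutral, a dihydropyrrole: the five chain atoms now form a five-membered ring, and C1 and C2 are its two methylene carbons.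

By reaction energy is meant the difference between the reactant and the product, each at its lowest located minimum; one set of geometries, optimised at B3LYP-D3(BJ)/def2-SVP, serves both levels; the energies are electronic, in the gas phase. For this step the calculation gives a reaction energy of -43.0 kcal/mol at B3LYP-D3(BJ)/def2-SVP and of -50.3 kcal/mol at ωB97M-V/def2-TZVP; the shift is -7.3 kcal/mol. In this class, with 124 steps counted, the median shift is -6.4 kcal/mol, with eight of ten between -8.1 kcal/mol and -3.9 kcal/mol; this step is among those counted and lies inside that span. On a further step of the class, take 6.4 kcal/mol off its reaction energy at B3LYP-D3(BJ)/def2-SVP to estimate the one at ωB97M-V/def2-TZVP; the margin is 2.5 kcal/mol (how far the span above reaches from its median); it is the shift's spread that the margin measures: how near either level comes to the true value is another matter. For this step the rule yields -43.0 kcal/mol less 6.4 kcal/mol, that is -49.4 kcal/mol; at ωB97M-V/def2-TZVP the calculation gives -50.3 kcal/mol, 0.9 kcal/mol away, inside the margin.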